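`FC(F)(F)[C:9](=[O:1])[CH2:8][B:4]1OCCCO1`

The question is how high the barrier of the step below is, and what number each kind of energy and each level of theory gives for it. C8 is a methylene carbon bonded to B4 and to the carbonyl carbon C9. C9 also bears the trifluoromethyl group, and O1 is its carbonyl oxygen. B4 carries two ring oxygens. Drawn with labels, the step is `FC(F)(F)[C:9](=[O:1])[CH2:8][B:4]1OCCCO1>>FC(F)(F)[C:9]([O:1][B:4]1OCCCO1)=[CH2:8]`. The step drawn here, read from left to right, is a 1,3-shift of boron from carbon to oxygen in an alpha-boryl ketone. B4-O1 forms and B4-C8 breaks; in the same step C8-C9 rises to a double bond and C9-O1 drops to a single bond.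

The forecaster reasoned that the two ring oxygens would partly fill the empty orbital on boron and push the barrier up somewhat. It reasoned that the new boron-oxygen bond should be much stronger than the boron-carbon bond lost. The forecaster thought that the trifluoromethyl group would stabilise the product. It expected a moderate barrier and a clearly exothermic step.

For the height of the step, unless something else is named, barriers are counted from the reactant at its lowest located minimum and given in electronic energy, in the gas phase, at ωB97M-V/def2-TZVP//B3LYP-D3(BJ)/def2-SVP. The calculation gives a 34.0 kcal/mol barrier at ωB97M-V/def2-TZVP//B3LYP-D3(BJ)/def2-SVP in the gas phase, in electronic energy, above the reactant at its lowest located minimum. As to that height, the blind forecast of 18.0 kcal/mol for the barrier in electronic energy above the reactant at its lowest located minimum at ωB97M-V/def2-TZVP//B3LYP-D3(BJ)/def2-SVP in the gas phase was 16.0 kcal/mol too low.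

Zero-point energy is the vibrational energy that a molecule keeps even in its lowest vibrational state. With that term included, the saddle point stands at a 32.3 kcal/mol barrier at ωB97M-V/def2-TZVP//B3LYP-D3(BJ)/def2-SVP in the gas phase, in electronic energy with zero-point energy, above the reactant at its lowest located minimum. Enthalpy brings a 32.1 kcal/mol barrier at ωB97M-V/def2-TZVP//B3LYP-D3(BJ)/def2-SVP in the gas phase, in enthalpy, above the reactant at its lowest located minimum. Free energy comes next, with a 31.9 kcal/mol barrier at ωB97M-V/def2-TZVP//B3LYP-D3(BJ)/def2-SVP in the gas phase, in free energy (harmonic, 1 atm), above the reactant at its lowest located minimum. Treating the low modes separately yields a 32.2 kcal/mol barrier at ωB97M-V/def2-TZVP//B3LYP-D3(BJ)/def2-SVP in the gas phase, in free energy (low modes after Grimme, 1 atm), above the reactant at its lowest located minimum. The standard state comes last, with a 31.9 kcal/mol barrier at ωB97M-V/def2-TZVP//B3LYP-D3(BJ)/def2-SVP in the gas phase, in free energy (harmonic, 1 M), above the reactant at its lowest located minimum and a 32.2 kcal/mol barrier at ωB97M-V/def2-TZVP//B3LYP-D3(BJ)/def2-SVP in the gas phase, in free energy (low modes after Grimme, 1 M), above the reactant at its lowest located minimum.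

Now the level of theory: on the geometries optimised at B3LYP-D3(BJ)/def2-SVP, the saddle point's and those of the minima on both sides, the barrier in electronic energy above the reactant at its lowest located minimum in the gas phase comes to 35.6 kcal/mol at B3LYP-D3(BJ)/def2-SVP, 36.6 kcal/mol at B3LYP-D3(BJ)/def2-TZVP, 33.8 kcal/mol at M06-2X/def2-TZVP, 34.9 kcal/mol at ωB97X-D/def2-SVP and 34.0 kcal/mol at ωB97M-V/def2-TZVP. The first comparison keeps the functional: with B3LYP-D3(BJ)/def2-SVP as the reference, B3LYP-D3(BJ)/def2-TZVP//B3LYP-D3(BJ)/def2-SVP moves the barrier, counted from the reactant at its lowest located minimum, by no more than 1.0 kcal/mol, in electronic energy in the gas phase: the two values count as about the same. A change of functional comes next: with B3LYP-D3(BJ)/def2-SVP as the reference, M06-2X/def2-TZVP//B3LYP-D3(BJ)/def2-SVP gives a barrier, counted from the reactant at its lowest located minimum, that is 1.8 kcal/mol lower, in electronic energy in the gas phase. The remaining comparison stays with the small basis set: with B3LYP-D3(BJ)/def2-SVP as the reference, ωB97X-D/def2-SVP//B3LYP-D3(BJ)/def2-SVP moves the barrier, counted from the reactant at its lowest located minimum, by no more than 0.7 kcal/mol, in electronic energy in the gas phase: the two values count as about the same.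

The step leads on to the boron enolate drawn on the right. The reaction closes with a reaction energy of -12.1 kcal/mol at ωB97M-V/def2-TZVP//B3LYP-D3(BJ)/def2-SVP in the gas phase, in electronic energy, between the reactant and the product, each at its lowest located minimum. The blind forecast of -12.0 kcal/mol for the reaction energy in electronic energy between the reactant and the product, each at its lowest located minimum at ωB97M-V/def2-TZVP//B3LYP-D3(BJ)/def2-SVP in the gas phase was 0.1 kcal/mol too high, which counts as a hit. The path has a reaction energy of -13.6 kcal/mol at ωB97M-V/def2-TZVP//B3LYP-D3(BJ)/def2-SVP in the gas phase, in electronic energy, between the minima at the two ends of the path. It also has a reaction energy of -14.4 kcal/mol at B3LYP-D3(BJ)/def2-SVP in the gas phase, in electronic energy, between the minima at the two ends of the path.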